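`CC(C)(C)[C@@H:5]1[CH:1]=[CH:2][CH2:9][S:6]1(=O)=O>>CC(C)(C)/[CH:5]=[CH:1]/[CH:2]=[CH2:9].O=[S:6]=O`

`CC(=O)c1ccc([C@@H:5]2[CH:1]=[CH:2][CH2:9][S:6]2(=O)=O)cc1>>CC(=O)c1ccc(/[CH:5]=[CH:1]/[CH:2]=[CH2:9])cc1.O=[S:6]=O`

The pair shown is made of two reactions of a single class: from left to right as drawn, a cheletropic loss of sulfur dioxide from a 3-sulfolene to a diene each time.

The two structures differ in one group, the substituent on C5: a tert-butyl group in the tert-butyl member, a 4-acetylphenyl group in the 4-acetylphenyl member. On the left-hand side of each reaction stands a five-membered ring of C5, C1, C2, C9 and S6, with a double bond between C1 and C2 and two oxygen atoms on S6. On the right-hand side stand two separate molecules: an open-chain diene and sulfur dioxide, which holds S6 and its two oxygen atoms. In both members the bonds C5-S6 and C9-S6 are gone from the right-hand side, and the ring is open. C5-C1 rises to a double bond, C2-C9 rises to a double bond, and C1-C2 drops to a single bond. The chain of the diene runs C5, C1, C2, C9, with C9 a methylene end. The changed group stands on C5 on both sides, directly on an atom whose bonds change. In the tert-butyl member a quaternary carbon joins C5 to three methyl groups. In the 4-acetylphenyl member a benzene ring carbon is bonded to C5, and the acetyl group stands on the ring carbon opposite, further off from the atoms whose bonds change.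

Neither kind of energy has structures of its own: structures and harmonic frequencies are those of B3LYP-D3(BJ)/def2-SVP; for both members the reaction energy is taken between the separate, relaxed molecules of the two sides, right-hand side less left-hand side; lower means further towards the negative; at 1.0 kcal/mol or less apart, two reaction energies are too close to call; what is compared throughout is the reaction energy at B3LYP-D3(BJ)/def2-SVP in the gas phase; free energy is meant at 298.15 K, with each molecule as an ideal gas at 1 atm; both reactions split one molecule into two; the entropy gained with the new free motion enters only the free energy, with a minus sign.

For the reaction energy in electronic energy the calculation returns 8.7 kcal/mol for the tert-butyl member and 3.0 kcal/mol for the 4-acetylphenyl member; the difference comes to 5.7 kcal/mol, and the lower value belongs to the 4-acetylphenyl member.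

The tert-butyl member has a reaction energy of -8.6 kcal/mol in free energy, the 4-acetylphenyl member one of -13.4 kcal/mol; the difference comes to 4.8 kcal/mol, and the lower value belongs to the 4-acetylphenyl member.

The difference, the 4-acetylphenyl member's reaction energy less the tert-butyl member's, is what a formal exchange would cost or give: the 4-acetylphenyl member's reaction forwards together with the tert-butyl member's backwards.

From electronic energy to free energy, -17.3 kcal/mol is the shift of the tert-butyl member's reaction energy and -16.4 kcal/mol that of the 4-acetylphenyl member's; the difference was -5.7 kcal/mol and becomes -4.8 kcal/mol: a change of 0.9 kcal/mol.

From 285 reactions of this class 365 pairs were formed and counted: the median sizes are 16.4 kcal/mol for the shift of a reaction energy and 0.4 kcal/mol for the change of a difference; in eight pairs out of ten the change stays at 0.8 kcal/mol or less; a lower member can be named in electronic energy in 269 pairs: in free energy the same member is lower in 248, the other in none, and the call is too close in 21; this pair is part of that count.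

If a further pair from the class is to be judged, carry the difference in electronic energy over unchanged; eight times out of ten the difference in free energy lies within 0.8 kcal/mol of that; the ranking is kept in 248 of 269 ranked pairs; the 0.4 kcal/mol of a difference compares with 16.4 kcal/mol for a reaction energy on its own: at least double; the accuracy of the harmonic treatment is not what these counts test.

Carried over unchanged, this pair's difference would be off by 0.9 kcal/mol, outside the 0.8 kcal/mol allowed; the 4-acetylphenyl member stays the lower member, in electronic energy and in free energy.

How often such an estimate holds was counted on some computed cases of the class; for further cases it may hold less often.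

With the geometries unchanged, a better level, ωB97M-V/def2-TZVP, gives electronic reaction energies of +16.0 kcal/mol for the tert-butyl member and +13.3 kcal/mol for the 4-acetylphenyl member.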